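In `[H]/[N:6]=[CH:2]\N.C[CH:5]([NH2:8])[CH2:9]N>>[H]/[N:8]=[CH:5]\C.N[CH:2]([NH2:6])[CH2:9]N` the bonds to be made are C2-C9 and N6-H8, and the bonds to be broken are C9-C5 and H8-N8. What is called its class here: steps of two public data sets, computed anew, whose bonds form, break and change in order between the same elements and in the same pattern as this one's. The molecule on the left of the reaction is formamidine, an amidine whose central carbon C2 bears one hydrogen, an amino group and a double bond to N6, and N6 carries one hydrogen. Its partner is a diamine on a three-carbon chain. In the diamine, C5 bears a methyl group, one hydrogen and the amino nitrogen N8, and it is bonded to the methylene carbon C9, which carries the second amino group. N8 holds two hydrogens, and one of them is H8. Both reactants are open-chain, and neither bears a formal charge. C2 is bonded to two nitrogens in the reactant and C5 to one, and each keeps these nitrogens through the step. The methylene group C9, with its two hydrogens and its amino group, passes from C5 to C2, and H8 passes from N8 to N6. C5-N8 rises to a double bond, and C2-N6 drops to a single bond. At the transition state the reacting atoms C2, N6, H8, N8, C5 and C9 form a ring of six atoms. The methyl group on C5 and the amino groups on C2 and C9 stand outside these six atoms and keep their bonds. Of the products, one is an imine, in which C5 bears the methyl group and one hydrogen, and N8 bears one hydrogen. The other is a triamine, in which C2 bears two amino groups, one hydrogen and the methylene carbon C9, and N6 now bears two hydrogens. Electronic energies in the gas phase, barriers from the separated molecules; both levels on geometries from B3LYP-D3(BJ)/def2-SVP. This step's barrier is 67.7 kcal/mol at B3LYP/def2-SVP and 60.2 kcal/mol at B3LYP-D3(BJ)/def2-SVP: it moves by -7.5 kcal/mol. Among the 88 steps of its class computed alike the median move is -7.2 kcal/mol; between -8.4 kcal/mol and -5.7 kcal/mol lie eight of ten: this step lies inside that span. In eight of ten or more of these steps the class's median, added to the barrier at B3LYP/def2-SVP, gave the barrier at B3LYP-D3(BJ)/def2-SVP to within 1.5 kcal/mol: on a next step of the class computed alike allow for that much. On this step itself 67.7 kcal/mol with the median added gives 60.5 kcal/mol, 0.3 kcal/mol from the 60.2 kcal/mol at B3LYP-D3(BJ)/def2-SVP: within that allowance; taken as it is, the barrier at B3LYP/def2-SVP misses that at B3LYP-D3(BJ)/def2-SVP by 7.5 kcal/mol; this step is itself among the 88 steps counted.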